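The forecaster saw the structures, the bonds that change, the level and the medium, and it saw no number of the calculation. The step, as drawn, is `CC[C@H:3]([CH:4]=[CH2:2])[N+:8](C)(C)[O-:1]>>CC/[CH:3]=[CH:4]/[CH2:2][O:1][N:8](C)C`. The step drawn here, read from left to right, is a [2,3]-Meisenheimer rearrangement of an allylic amine oxide. What can anyone read off this drawing? In the reactant N8 carries a formal positive charge, two methyl groups, O1 with a formal negative charge, and C3. C3 in turn bears an ethyl group and a vinyl group made of C4 and C2. In the product O1 is bonded to C2 and to N8, and N8 has no formal charge. So C2-O1 forms and C3-N8 breaks, C4-C3 rises to a double bond, and C2-C4 drops to a single bond. The drawing leaves open how high the barrier stands, how long the two changing bonds are at the saddle point, and where on the path that saddle point lies.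

The forecaster reasoned that a charge-separated amine oxide would give a neutral product with a strong new carbon-oxygen bond. It concluded that so strong a driving force should give an early transition state resembling the reactant, with both partial bonds long. The forecaster expected C3-N8 to be stretched at the saddle point and C2-O1 to be slightly shorter because oxygen should be small and the terminal carbon exposed. It judged that the secondary carbon C3 and the type of shift should set the barrier.

What has to be known to begin with is the motion at the saddle point. The optimised structure there has a single imaginary frequency of 147i cm-1. C2-O1 makes up 72% of the stretching of the two forming and breaking bonds in the imaginary mode.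

How long is the forming bond at that point? The new bond ends up as C2-O1 at 1.42 Å at the product end of the path, and the saddle point holds C2-O1 at 2.26 Å at the transition state. The forecast of 2.10 Å for C2-O1 is 0.16 Å shorter than the calculated value.

And the breaking bond? The path opens with C3-N8 at 1.57 Å at the reactant end of the path and arrives at C3-N8 at 2.13 Å at the transition state. The forecast of 2.15 Å for C3-N8 is 0.02 Å longer than the calculated value and counts as a hit. The guess that C2-O1 would be slightly shorter than C3-N8 at the saddle point does not hold: C2-O1 is the longer of the two.

Lengths alone leave open how much of each bond has gone or come, and that needs a measure. By bond order is meant the Wiberg bond order in the IAO basis, by charge the IAO charge, at B3LYP-D3(BJ)/def2-SVP. The saddle point carries C2-O1 with a bond order of 0.27 at the transition state and C3-N8 with a bond order of 0.37. The allylic carbons show C4-C3 with a bond order of 1.35 and C2-C4 with a bond order of 1.60. What do these come to as progress? C2-O1 has made 27% of its change in bond order, and C3-N8 has made 57% of its change in bond order. Over both bonds, the two forming and breaking bonds have made 42% of their change in bond order on average, and the calculation assigns a synchronicity of 0.64 at the transition state. The blind forecast that the transition state would be early does not hold: the transition state is central.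

What happens to the two formal charges? The path opens with a charge of -0.71 e on O1 at the reactant end of the path and a charge of 0.28 e on N8. The saddle point has a charge of -0.49 e on O1 at the transition state and a charge of 0.17 e on N8.

That leaves the energies, and they need a stated footing. Here the level is ωB97M-V/def2-TZVP//B3LYP-D3(BJ)/def2-SVP in the gas phase, energies are told in electronic energy with zero-point energy and a barrier is measured from the reactant at its lowest located minimum, save where something else is named. The balance of the whole step is a -13.4 kcal/mol reaction energy in electronic energy with zero-point energy between the reactant and the product, each at its lowest located minimum at ωB97M-V/def2-TZVP//B3LYP-D3(BJ)/def2-SVP in the gas phase. How high is the climb, and how much does the answer depend on the method? The barrier in electronic energy with zero-point energy above the reactant at its lowest located minimum in the gas phase, always with the saddle point and the minima on both sides as optimised at B3LYP-D3(BJ)/def2-SVP, comes to 9.3 kcal/mol at B3LYP-D3(BJ)/def2-SVP, 11.8 kcal/mol at B3LYP-D3(BJ)/def2-TZVP, 15.3 kcal/mol at ωB97X-D/def2-SVP, 18.1 kcal/mol at ωB97X-D/def2-TZVP and 19.8 kcal/mol at ωB97M-V/def2-TZVP. The blind forecast of 22.0 kcal/mol for the barrier in electronic energy with zero-point energy above the reactant at its lowest located minimum at ωB97M-V/def2-TZVP//B3LYP-D3(BJ)/def2-SVP in the gas phase lies 2.2 kcal/mol over the calculated value.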